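I start with what hangs on the reacting atoms in `CC[C:8](C)=[C:5]=O.CCC[CH:2]=[O:7]>>CCC[C@H:2]1[C@:8](C)(CC)[C:5](=O)[O:7]1`. On the left stands the ketene `CC[C:8](C)=[C:5]=O`. Its carbon C8 carries a methyl group and an ethyl group, and those two groups plus the double bond to C5 fill its valence, with no hydrogen on it. C5 is the carbon between C8 and the ketene oxygen, and it carries no other group. The second partner is the aldehyde `CCC[CH:2]=[O:7]`, butanal. Its carbonyl carbon C2 carries one hydrogen and a straight propyl chain, whose methylene group stands right next to C2. O7 is the carbonyl oxygen of this aldehyde and carries nothing but its double bond to C2.

The step drawn here, read from left to right, is a [2+2] cycloaddition of a ketene with a carbonyl compound to a beta-lactone.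

Now I follow the atoms from left to right, the way I would pencil it on a scheme. Two bonds form. C8 joins C2 in a new carbon-carbon bond, and C5 joins O7 in a new carbon-oxygen bond. Meanwhile the C8-C5 double bond drops to a single bond, and the C2-O7 double bond drops to a single bond as well. Neither of these two links is lost, so every atom of both partners stays in the one molecule that comes out.

That product is `CCC[C@@H:2]1[O:7][C:5](=O)[C@@:8]1(C)CC`, and its skeleton carries a four-membered ring of three carbons and one oxygen. Reading round the ring with the labels, C2 is tied to C8, C8 to C5, C5 to O7, and O7 back to C2. C8 is now a quaternary carbon with its methyl group, its ethyl group, C2 and C5. C2 keeps its hydrogen, its propyl chain and O7 and gains C8 as a neighbour. C5 keeps the ketene oxygen as a carbonyl oxygen, which makes it the carbonyl carbon of the lactone. Both C2 and C8 are drawn as stereocentres. The four bonds to watch along the path are C8-C2, C5-O7, C8-C5 and C2-O7.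

Energies are electronic, at B3LYP-D3(BJ)/def2-SVP in the gas phase, counted from the complex of the two partners; how far a bond has come means the share made of its change in Wiberg bond order between the path's two ends. 27.4 kcal/mol is the barrier, -29.0 kcal/mol the reaction energy. The saddle point has C8-C2 at 2.30 Å (bond order 0.29) and C5-O7 at 1.86 Å (bond order 0.37). The 342 steps of its class, computed alike, have a median of 34% for how far the two forming bonds have come at the saddle point, and eight of ten lie between 29% and 41%; here it is 33% on the mean: this step lies inside that span. Of these steps the half with a reaction energy of -30.7 kcal/mol or under has its saddle points at a median of 32%, the other half at 36%: 4 points apart, the more downhill half the less far along, but step by step the tie is weak (a correlation of +0.33 between reaction energy and progress; under +0.50): in this class the two halves do not part clearly; this step is of the less downhill half. Its class beside two others computed alike, in the order of their median reaction energies; each gives that median and the median of how far the bonds have come at the saddle points: 145 steps of the kind a 1,3-dipolar cycloaddition of an azide to an alkyne: -66.6 kcal/mol, 22%; this step's own class, 342 steps: -30.7 kcal/mol, 34%; 74 steps of the kind a loss of dinitrogen from a 2,5-disubstituted tetrazole to a nitrile imine: +20.4 kcal/mol, 68%. Within 7 points of the median of this step's class: there lie eight of ten or more of its steps, and so much a next step of the class has to allow for.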